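`C[Si](C)(C)[C:2]1=[C:9](Cl)[CH2:4][N:6]=[N:8][CH2:7]1`

C4-N6 and C7-N8 are the two bonds that have to break in `C[Si](C)(C)[C:2]1=[C:9](Cl)[CH2:4][N:6]=[N:8][CH2:7]1>>C[Si](C)(C)[C:2]([C:9](Cl)=[CH2:4])=[CH2:7].[N:6]#[N:8]`.

The step drawn here, read from left to right, is a retro-Diels-Alder loss of dinitrogen from a 3,6-dihydropyridazine to a diene.

What is the molecule on the left? `C[Si](C)(C)[C:2]1=[C:9](Cl)[CH2:4][N:6]=[N:8][CH2:7]1` is a six-membered ring of C2, C9, C4, N6, N8 and C7. A carbon-carbon double bond joins C2 and C9, and a nitrogen-nitrogen double bond joins N6 and N8. C4 and C7 are the two methylene carbons of the ring, each standing between a doubly bonded carbon and a nitrogen.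

What stands on the right? There are two separate molecules: the open-chain diene `[CH2:4]=[C:9](Cl)[C:2](=[CH2:7])[Si](C)(C)C` and dinitrogen, `N#N`. The diene has a chain of four carbons in the order C4, C9, C2, C7, with methylene ends at C4 and C7.

Which bonds are new on the product side? C4-C9 rises to a double bond, and C2-C7 rises to a double bond. C9-C2 drops to a single bond. N8-N6 rises to a triple bond.

What sits at the reacting atoms? C4 and C7 carry two hydrogens each. The neighbour of C4 is C9, which carries the chlorine. The neighbour of C7 is C2, which carries the trimethylsilyl group through its silicon.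

The comparison is of electronic energies in the gas phase; both levels are run on one set of geometries, from B3LYP-D3(BJ)/def2-SVP; by reaction energy is meant the difference between the separate, relaxed molecules of the two sides.

This step's reaction energy reads -31.3 kcal/mol at B3LYP/def2-SVP and -27.6 kcal/mol at B3LYP-D3(BJ)/def2-SVP, a shift of +3.7 kcal/mol.

For this class (345 counted steps), the median shift is +3.9 kcal/mol, with eight of ten between +3.3 kcal/mol and +5.6 kcal/mol; this step, one of those counted, lies inside that span.

With a further step of this class in hand, the estimate of the reaction energy at B3LYP-D3(BJ)/def2-SVP is the value at B3LYP/def2-SVP plus 3.9 kcal/mol, give or take 1.7 kcal/mol, as far as that span reaches from the median; that margin is on the change of level alone.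

On this step: -31.3 kcal/mol plus 3.9 kcal/mol gives -27.4 kcal/mol; the value computed at B3LYP-D3(BJ)/def2-SVP is -27.6 kcal/mol, 0.2 kcal/mol away, inside the margin. On the same geometries the more reliable ωB97M-V/def2-TZVP gives this step a reaction energy of -33.8 kcal/mol.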